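`C[C:9](/[N:1]=[CH:3]/N)=[CH2:4]`

Which bonds have to change? C3-C4, C9-C4, C9-N1 and C3-N1, all in `C[C:9](/[N:1]=[CH:3]/N)=[CH2:4]>>C[C:9]1=[N:1][CH:3](N)[CH2:4]1`. This step is classed by the bonds that change in it: a carbon-carbon bond forms, a carbon-nitrogen single bond becomes a double bond, a carbon-carbon double bond becomes a single bond and a carbon-nitrogen double bond becomes a single bond; the other members are steps that start from one molecule, taken from a public data set and computed anew, that share this pattern. For the class it counts which bonds change and which of them share an atom, nothing else in the molecule; no member has more than 10 non-hydrogen atoms.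

Read the reactant with me. You have `[CH2:4]=[C:9](C)/[N:1]=[CH:3]/N`, an open chain whose backbone runs from C4 through C9 and N1 to C3. What stands at each of those atoms? C4 is a methylene end, doubly bonded to C9. C9 carries a methyl group and a single bond to N1. N1 bears no hydrogen and has a double bond to C3. C3 carries one hydrogen and an amino group. Which atoms have to meet? The two ends of the backbone, C4 and C3, and at the saddle point the reacting atoms form a ring of four atoms. Where do the double bonds go? C9-C4 drops to a single bond, C9-N1 rises to a double bond, C3-N1 drops to a single bond, and C3-C4 forms as the new bond. What do you hold now? The product `C[C:9]1=[N:1][CH:3](N)[CH2:4]1` is a four-membered ring with one double bond, at C9-N1; C3 is now a saturated ring carbon bearing the amino group, and C4 a ring methylene.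

Electronic energies in the gas phase, barriers from the minimum at the reactant end of the path; both levels on geometries from B3LYP-D3(BJ)/def2-SVP. This step's barrier is 38.0 kcal/mol at B3LYP-D3(BJ)/def2-SVP and 36.2 kcal/mol at ωB97M-V/def2-TZVP: it moves by -1.8 kcal/mol. In its class, 289 steps computed alike, the same change comes to -0.8 kcal/mol in the median and to between -3.4 kcal/mol and +0.7 kcal/mol in eight of ten: this step lies inside that span. The class moves by -0.8 kcal/mol in the median, by less than its allowance; on a single step the median may help or not; for a next step computed alike expect the barrier at ωB97M-V/def2-TZVP within 2.6 kcal/mol of its barrier at B3LYP-D3(BJ)/def2-SVP plus the class's median: the sum lay that near in eight of ten or more of the steps counted. Left as it stands, this step's 38.0 kcal/mol at B3LYP-D3(BJ)/def2-SVP lies 1.8 kcal/mol from its barrier at ωB97M-V/def2-TZVP; with the median added the sum reads 37.2 kcal/mol and misses by 1.0 kcal/mol: within the allowance. The 289 steps counted include this step.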